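Look at the groups on the reacting atoms as you read this reaction from left to right: `Br[C:2]#[N+:7][O-:1].C/[CH:3]=[N:9]/c1ccc(Cl)cc1>>C[C@H:3]1[O:1][N:7]=[C:2](Br)[N:9]1c1ccc(Cl)cc1`.

As drawn, from left to right, this step is a 1,3-dipolar cycloaddition of a nitrile oxide to an imine.

What sits on the nitrile oxide? Its chain runs from bromine through C2 and N7 to O1, so bromine is the one substituent on C2. N7 bears a formal positive charge and O1 a formal negative charge. C2-N7 is drawn as a triple bond, and a single bond joins O1 to N7.

And the imine? You find a double bond between C3 and N9. C3 carries a methyl group and a hydrogen. N9 carries a six-membered benzene ring, and that ring has a chlorine at the para position.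

Which bonds must change? Two new bonds form. C2-N9 forms, joining the carbon of the nitrile oxide to the nitrogen of the imine. O1-C3 forms, joining the oxygen of the nitrile oxide to the carbon of the imine. C2-N7 drops to a double bond, and N9-C3 drops to a single bond. At the saddle point the reacting atoms form a ring of five atoms.

What is new in the product? You now have a neutral five-membered ring holding one oxygen, two nitrogens and two carbons. C2 keeps its bromine, N9 keeps its chlorophenyl ring, and C3 is now a stereocentre bearing its methyl group and hydrogen.

Both barriers are electronic energies in the gas phase, counted from the separated molecules, on geometries from B3LYP-D3(BJ)/def2-SVP. +4.2 kcal/mol: by so much this step's barrier moves from B3LYP-D3(BJ)/def2-SVP, 3.1 kcal/mol, to ωB97M-V/def2-TZVP, 7.3 kcal/mol. Among the 57 steps of its class computed alike the median move is +4.3 kcal/mol; between +3.4 kcal/mol and +5.4 kcal/mol lie eight of ten: this step lies inside that span. In eight of ten or more of these steps the class's median, added to the barrier at B3LYP-D3(BJ)/def2-SVP, gave the barrier at ωB97M-V/def2-TZVP to within 1.1 kcal/mol: on a next step of the class computed alike allow for that much. On this step itself 3.1 kcal/mol with the median added gives 7.4 kcal/mol, 0.1 kcal/mol from the 7.3 kcal/mol at ωB97M-V/def2-TZVP: within that allowance; without the median added the miss is 4.2 kcal/mol; this step is one of the 57 steps counted.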